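Which bonds change in the step below, and how is its barrier to be read for a further step of the class? In `CCC[C:3]1([N+:4](=[O:6])[O-:8])CCCC[CH2:9]1>>CCC[C:3]1=[CH:9]CCCC1.[N:4](=[O:6])[OH:8]`, the left side is one molecule, a six-membered carbon ring in which C3 carries a nitro group and a propyl chain and bears no hydrogen. Its ring neighbour C9 is a methylene carbon, and one of its two hydrogens is named H9. In the nitro group, N4 is bonded to C3 and carries a formal positive charge, with a double bond to O6 and a single bond to O8, which carries a formal negative charge. As drawn, from left to right, this step is a five-centre loss of nitrous acid from a nitroalkane. Two bonds break: C3-N4, between the ring and the nitro group, and H9-C9, at the neighbouring ring carbon. One bond forms: H9-O8, between that hydrogen and the negatively charged oxygen. C9-C3 rises to a double bond. The right side holds two molecules: the cyclohexene `CCC[C:3]1=[CH:9]CCCC1`, in which C9 now bears one hydrogen, and nitrous acid `[O:6]=[N:4][OH:8]`, in which O8 now bears the former H9 and N4 is neutral. The two barriers told here count from the reactant at its lowest located minimum; in this class one molecule passes through the saddle point; all at B3LYP-D3(BJ)/def2-SVP in the gas phase, the geometries and harmonic frequencies too. No vibration is ever at rest; what all of them keep at absolute zero is the zero-point energy, and its change enters the barrier. In electronic energy the barrier is 45.1 kcal/mol, with zero-point energy 39.5 kcal/mol: this step's correction comes to -5.6 kcal/mol. The corrections of 94 counted steps of the class have a median of -5.3 kcal/mol; four fifths lie from -5.5 kcal/mol to -4.9 kcal/mol; the step told here lies under that range. For a further step of the class: its electronic barrier less 5.3 kcal/mol, margin 0.4 kcal/mol: enough in at least four of five counted steps. Here: 39.8 kcal/mol with the median correction, 39.5 kcal/mol by the calculation: 0.3 kcal/mol apart, inside the margin; the margin is the longer of that range's two sides from the median, so a step beyond the end nearer the median can still lie inside it.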